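On seeing `FC(F)(F)[C:1]([CH:2]=[CH2:5])=[CH2:3].CO/[CH:4]=[CH:9]/C=O>>CO[C@H:4]1[CH2:5][CH:2]=[C:1](C(F)(F)F)[CH2:3][C@@H:9]1C=O`, the forecaster pictured C3 and C5 closing onto C4 and C9 to make a six-membered ring with a new double bond between C1 and C2. As drawn, from left to right, this step is a Diels-Alder reaction. Partner A is `[CH2:5]=[CH:2][C:1](=[CH2:3])C(F)(F)F`, which bears C1, C2, C3 and C5, and partner B is `CO/[CH:4]=[CH:9]/C=O`, which bears C4 and C9. C1 bears the trifluoromethyl group, C4 bears the methoxy group and C9 bears the formyl group. Two bonds form, C5-C4 and C3-C9. In the drawn product C1-C2 has become the double bond of the ring, while C1-C3, C5-C2 and C4-C9 have dropped to single bonds.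

The forecaster reasoned that the trifluoromethyl group would pull electron density out of partner A and make it a poorer donor than a plain diene. In partner B the aldehyde on C9 was expected to withdraw. The methoxy group on C4 was expected to donate into the double bond and to blunt the electrophilicity that the aldehyde would otherwise give. The forecaster concluded that neither direction of electron flow would be strongly favoured, and it expected a barrier somewhat above that of a simple diene with an unsubstituted enal.

For the geometry, the forecaster expected the two new bonds to form out of step. The forecaster judged that C4 would remain the more electrophilic site despite the methoxy group, and that C5 would be the less encumbered and more electron-rich end of the diene. It reasoned that C5-C4 should be the more advanced bond. It expected C3-C9 to trail because the methoxy donor would make C9 more electron-rich and the neighbouring trifluoromethyl group would deactivate C3. The forecaster expected both distances to lie in the ordinary range for such a transition state. It also expected a moderately exothermic ring closure, with a transition state sitting midway between reactants and product.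

The path examined here has an exo transition state, with the formyl group s-cis to the C4-C9 double bond. In the calculation, the saddle point has C5-C4 at 2.11 Å at the transition state. The forecast of 2.16 Å for C5-C4 was 0.05 Å too long, which counts as a hit. At the other end of the new ring the optimised structure places C3-C9 at 2.29 Å. The forecast of 2.32 Å for C3-C9 was 0.03 Å too long, which counts as a hit. For scale, the finished ring has C5-C4 at 1.55 Å at the product end of the path and C3-C9 at 1.55 Å.

How far have the bonds come at this point? For that question, by bond order is meant the Wiberg bond order in the IAO basis, by charge the IAO charge, at B3LYP-D3(BJ)/def2-SVP. The two new bonds carry a C5-C4 bond order of 0.42 at the transition state and a C3-C9 bond order of 0.35. Within the carbon chain of partner A the computed structure has a C2-C1 bond order of 1.36, a C5-C2 bond order of 1.46 and a C1-C3 bond order of 1.46. The reacting bond of partner B stands with a C4-C9 bond order of 1.30. C5-C4 stands at 43% of its change in bond order, and C3-C9 stands at 36% of its change in bond order. The two forming bonds have made 39% of their change in bond order on average, with a synchronicity of 0.92 at the transition state. Along the path the bonds change in one stage. The blind forecast that the transition state would be central does not hold: the saddle point is early.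

Turning to energies, the setting, unless another is named: electronic energy with zero-point energy, ωB97M-V/def2-TZVP//B3LYP-D3(BJ)/def2-SVP, the gas phase, with a barrier measured from the separated molecules. Of the two orbital pairings across the partners, the gap from the HOMO of partner B to the LUMO of partner A at B3LYP-D3(BJ)/def2-SVP, 5.2 eV, is smaller than the gap from the HOMO of partner A to the LUMO of partner B at B3LYP-D3(BJ)/def2-SVP, 5.8 eV. The charge on the two molecules stands as a net charge of 0.01 e on partner A at the transition state and a net charge of -0.01 e on partner B at the transition state. The cost of reaching the saddle-point geometry is 22.8 kcal/mol of electronic energy to distort partner A into its transition-state shape at B3LYP-D3(BJ)/def2-SVP in the gas phase. For the other molecule the cost is 14.5 kcal/mol of electronic energy to distort partner B into its transition-state shape at B3LYP-D3(BJ)/def2-SVP in the gas phase. Set against these stands an electronic interaction energy of -22.4 kcal/mol between the two distorted partners at the transition state at B3LYP-D3(BJ)/def2-SVP in the gas phase. The reaction as a whole comes to a reaction energy of -37.3 kcal/mol between the separate, relaxed molecules of the two sides, in electronic energy with zero-point energy at ωB97M-V/def2-TZVP//B3LYP-D3(BJ)/def2-SVP in the gas phase. A first figure for the climb is a 14.8 kcal/mol barrier above the separated molecules, in electronic energy at B3LYP-D3(BJ)/def2-SVP in the gas phase. The final figure for the climb is a 24.0 kcal/mol barrier above the separated molecules, in electronic energy with zero-point energy at ωB97M-V/def2-TZVP//B3LYP-D3(BJ)/def2-SVP in the gas phase. The blind forecast of 23.5 kcal/mol for the barrier in electronic energy with zero-point energy above the separated molecules at ωB97M-V/def2-TZVP//B3LYP-D3(BJ)/def2-SVP in the gas phase was 0.5 kcal/mol too low, which counts as a hit.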